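The ring in which the bonds change holds five atoms, and the reaction as drawn carries their labels: `N#CC[N:1]=[N+:2]=[N-:8].C/[CH:7]=[CH:6]/C1CCCC1>>C[C@H:7]1[N:8]=[N:2][N:1](CC#N)[C@@H:6]1C1CCCC1`. Three of them are the nitrogens of the azide chain: N1 is bonded to the methylene group, N2 is the central nitrogen and N8 is the terminal one. The other two, C6 and C7, are the carbons of the alkene double bond. C6 carries the cyclopentyl ring and C7 carries the methyl group. The cyano group stands on the methylene group and is drawn alike on both sides of the reaction. As drawn, from left to right, this step is a 1,3-dipolar cycloaddition of an azide to an alkene.

Two bonds form, N1-C6 and N8-C7. C6-C7 drops to a single bond, and N1-N2 drops to a single bond as well. N2-N8 is drawn double on both sides. The azide as drawn bears a formal positive charge on N2 and a formal negative charge on N8, and the drawn product bears no formal charges. That product holds a five-membered ring of three nitrogens and two carbons. In it, C6 and C7 each carry one hydrogen and keep their substituents, and each is drawn as a stereocentre.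

The drawings leave two things open: the height of the path between these structures and the place of its transition state. Two conventions apply from here on. The level is B3LYP-D3(BJ)/def2-SVP in the gas phase, the energies are given in electronic energy and a barrier is counted from the complex of the two partners, unless something else is named. A second convention: the bond orders are of Wiberg's kind, in the IAO basis and the charges are IAO charges. Along the path the bonds change in one stage.

On the reactant side of the path, the pairs of atoms to look at are N1 with C6 and N8 with C7. The point at 26% of the stretch of the path in which the bonds change has an electronic energy at B3LYP-D3(BJ)/def2-SVP in the gas phase of 14.1 kcal/mol above the complex of the two partners, with 2.36 Å for N1-C6 (bond order 0.16), 2.31 Å for N8-C7 (0.20).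

Where does the transition state lie? The transition state comes at 41% of the stretch of the path in which the bonds change.

How high does it stand? The calculation gives a 15.6 kcal/mol barrier above the complex of the two partners, in electronic energy at B3LYP-D3(BJ)/def2-SVP in the gas phase, beside a 21.0 kcal/mol barrier above the complex of the two partners, in electronic energy at ωB97M-V/def2-TZVP//B3LYP-D3(BJ)/def2-SVP in the gas phase.

How far have the bond changes come at the transition state? Judged by how far the bond changes have come at the transition state, 32% on average (under 40% early, over 60% late), the transition state is early; the per cent of the stretch says where it lies on the way, which is another measure.

On the product side of the transition state, N1 with C6 and N8 with C7 are again the pairs to read. The point at 98% of the stretch of the path in which the bonds change has an electronic energy at B3LYP-D3(BJ)/def2-SVP in the gas phase of 16.7 kcal/mol below the complex of the two partners, with 1.64 Å for N1-C6 (bond order 0.87), 1.53 Å for N8-C7 (0.95). The point at 98% of that stretch is not the path's end: its energy stands 11.8 kcal/mol above the minimum at the product end of the path. The path as a whole carries a reaction energy of -28.5 kcal/mol between the minima at the two ends of the path, in electronic energy at B3LYP-D3(BJ)/def2-SVP in the gas phase.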